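In `Fc1ccc(/[CH:2]=[CH:9]/[CH2:5][B:6]2OCCO2)cc1>>Fc1ccc([C@H:2]([CH:9]=[CH2:5])[B:6]2OCCO2)cc1`, the bond B6-C2 has to form and the bond B6-C5 has to break. The step drawn here, read from left to right, is a 1,3-borotropic shift of an allylboron compound.

The reactant is one neutral molecule with a three-carbon chain, C2, C9 and C5, that runs from an aromatic ring to boron. At one end of the chain, C2 carries one hydrogen and a benzene ring with a fluorine atom para to the chain. The middle atom, C9, carries one hydrogen and is joined to C2 by a double bond, drawn trans: the benzene ring and C5 stand on opposite sides of it. At the other end, C5 is a methylene carbon, joined by single bonds to C9 and to B6. B6 belongs to a five-membered ring of boron, two oxygens and two methylene carbons, the cyclic ester of ethylene glycol. As drawn, it has three bonds: to the two ring oxygens and to C5. The fluorine atom, the benzene ring and the glycol part of the five-membered ring stand outside the bond changes, and their atoms carry no labels.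

Two carbon-carbon bonds change their order as well: C5-C9 rises to a double bond, and C9-C2 drops to a single bond. The product is an isomer of the reactant. New in it are the bond B6-C2 and the terminal double bond C5-C9. C2 now bears boron, the benzene ring, hydrogen and C9, four different groups, and is drawn with one configuration; C5 now bears two hydrogens and no boron.

Counted from the reactant at its lowest located minimum: electronic energies, gas phase, geometries from B3LYP-D3(BJ)/def2-SVP throughout. This step's barrier reads 39.0 kcal/mol at M06-2X/def2-TZVP and 40.5 kcal/mol at ωB97M-V/def2-TZVP, a move by +1.5 kcal/mol. Over 47 steps of the class, computed alike, that change has a median of +1.5 kcal/mol; its middle eight tenths run from +1.2 kcal/mol to +1.7 kcal/mol: this step lies inside that span. In eight of ten or more of these steps the class's median, added to the barrier at M06-2X/def2-TZVP, gave the barrier at ωB97M-V/def2-TZVP to within 0.3 kcal/mol: on a next step of the class computed alike allow for that much. Tried on this step: 40.5 kcal/mol expected, 40.5 kcal/mol found at ωB97M-V/def2-TZVP: off by 0.0 kcal/mol, inside the allowance.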